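`CC(C)[C:9]#[N+:2][CH-:7][CH:10]=[C:8](C)[CH3:3]`

H3-C9 and H3-C3: which of these two bonds has to be made and which has to be broken in `CC(C)[C:9]#[N+:2][CH-:7][CH:10]=[C:8](C)[CH3:3]>>CC(C)/[CH:9]=[N:2]/[CH:7]=[CH:10]\[C:8](C)=[CH2:3]`?

As drawn, from left to right, this step is a [1,6] shift of hydrogen from a methyl group, cis to the dipole on the far carbon of the vinyl group, to the nitrile carbon of a C-vinyl nitrile ylide, giving a 2-azatriene.

H3 is bonded to C3 on the left and to C9 on the right. H3-C9 forms, H3-C3 breaks, and H3 passes from C3 to C9.

What is the molecule on the left? It is neutral overall and carries two formal charges, plus on N2 and minus on C7. C9 bears an isopropyl group and is joined to N2 by a triple bond. N2 is bonded to C7, a carbon with one hydrogen, and C7 is bonded to C10. C10 is joined to C8 by a double bond. C8 bears two methyl groups, and one of them is C3, the carbon that holds H3.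

What is the molecule on the right? It carries no formal charges. C9 bears the former H3 and the isopropyl group, and the carbon-nitrogen triple bond has become a double bond.

What happens along the chain of carbons? C10-C7 rises to a double bond. C8-C10 drops to a single bond. C3-C8 rises to a double bond, with C3 as its methylene end.

Each reaction energy is taken between the reactant and the product, each at its lowest located minimum; the energies are electronic, in the gas phase; both levels are run on one set of geometries, from B3LYP-D3(BJ)/def2-SVP.

The reaction energy of this step is -22.7 kcal/mol at B3LYP-D3(BJ)/def2-SVP, -26.8 kcal/mol at ωB97M-V/def2-TZVP: the reaction energy shifts by -4.1 kcal/mol.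

Within the class, over 166 counted steps, the median shift is -4.0 kcal/mol and eight of ten fall between -5.5 kcal/mol and -2.6 kcal/mol; this step, one of those counted, lies inside that span.

With a further step of this class in hand, take 4.0 kcal/mol off the value at B3LYP-D3(BJ)/def2-SVP, and the result estimates that step's reaction energy at ωB97M-V/def2-TZVP, allowing 1.5 kcal/mol, as far as that span reaches from the median; the margin tells how well the one level can stand in for the other in this class, not how accurate either is.

For this step the rule yields -22.7 kcal/mol less 4.0 kcal/mol, that is -26.7 kcal/mol; the calculation at ωB97M-V/def2-TZVP has -26.8 kcal/mol, 0.1 kcal/mol away, inside the margin; taken over unchanged, the value at B3LYP-D3(BJ)/def2-SVP would lie 4.1 kcal/mol from the one at ωB97M-V/def2-TZVP.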